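Let us put the step on the board: `C=C/[CH:2]=[CH:3]\[CH:6]=[CH:4]/[CH2:5]CCC>>C=C[CH2:2]/[CH:3]=[CH:6]\[CH:4]=[CH:5]\CCC`.

As drawn, from left to right, this step is a [1,5]-sigmatropic hydrogen shift.

At first sight the forecaster pictured H5 being handed from C5 to C2 in a cyclic arrangement, with the double bonds sliding one place along the chain. We can read the pieces of that off the drawing. H5 is bonded to C5, which also bears the propyl group, and the vinyl group stands on C2. The chain runs C2, C3, C6, C4, C5. H5-C2 forms and H5-C5 breaks. C5-C4 and C6-C3 rise to double bonds, while C4-C6 and C3-C2 drop to single bonds.

The forecaster reasoned that the barrier would come mostly from bending the chain into the cyclic arrangement and from partly breaking a strong carbon-hydrogen bond. It expected the vinyl group on C2 to extend the conjugation of the cyclic array and to lower the barrier a little. The forecaster reasoned that the propyl group would tighten the hold of C5 on H5 slightly (a mistake, since an alkyl group weakens such a carbon-hydrogen bond a little), and that it would also let that carbon tolerate partial radical character somewhat better. The forecaster expected the step to be mildly uphill, because the vinyl group would be cut off from the remaining diene. The forecaster reasoned that this penalty would push the transition state toward the product side and raise the barrier, and that it would offset the help from the vinyl group. The forecaster concluded that H5 would stand roughly midway between the two carbons and slightly closer to C2. It expected a central transition state. It then guessed one number for the barrier and one length for each of H5-C5 and H5-C2.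

Now the calculation. The saddle point of this step carries a single imaginary frequency of 1479i cm-1, and the path has a single stage. How far apart do the two ends lie, and how high is the climb between them? Unless something else is named, barriers are counted from the reactant at its lowest located minimum and given in electronic energy, in the gas phase, at ωB97M-V/def2-TZVP//B3LYP-D3(BJ)/def2-SVP. For the overall step we have a reaction energy of 2.6 kcal/mol between the reactant and the product, each at its lowest located minimum, in electronic energy at ωB97M-V/def2-TZVP//B3LYP-D3(BJ)/def2-SVP in the gas phase.

Two continuum media come next. The barrier, counted from the reactant at its lowest located minimum, moves by 0.7 kcal/mol on the way from the gas phase into the SMD (solvation model based on density) continuum model of acetonitrile, at B3LYP-D3(BJ)/def2-SVP, in electronic energy: the two values count as about the same. The barrier, counted from the reactant at its lowest located minimum, moves by 0.3 kcal/mol on the way from the gas phase into the SMD (solvation model based on density) continuum model of toluene, at B3LYP-D3(BJ)/def2-SVP, in electronic energy: the two values count as about the same.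

Then the climb itself. On the geometries optimised at B3LYP-D3(BJ)/def2-SVP, the saddle point's and those of the minima on both sides, the barrier in electronic energy above the reactant at its lowest located minimum in the gas phase comes to 39.9 kcal/mol at B3LYP-D3(BJ)/def2-SVP, 43.7 kcal/mol at B3LYP/6-31G(d), 40.8 kcal/mol at ωB97X-D/def2-SVP, 42.4 kcal/mol at ωB97X-D/def2-TZVP and 42.0 kcal/mol at ωB97M-V/def2-TZVP. The blind forecast of 33.0 kcal/mol for the barrier in electronic energy above the reactant at its lowest located minimum at ωB97M-V/def2-TZVP//B3LYP-D3(BJ)/def2-SVP in the gas phase lies 9.0 kcal/mol under the calculated value.

Now the hydrogen in flight. It starts with H5-C5 at 1.10 Å at the reactant end of the path and ends with H5-C2 at 1.11 Å at the product end of the path. On the receiving side we read H5-C2 at 1.48 Å at the transition state. The forecast of 1.42 Å for H5-C2 is 0.06 Å shorter than the calculated value and counts as a hit. On the departing side we read H5-C5 at 1.43 Å. The forecast of 1.44 Å for H5-C5 is 0.01 Å longer than the calculated value and counts as a hit. H5-C2 at the transition state, 1.48 Å, is longer than H5-C5, 1.43 Å. Along the path H5-C5 and H5-C2 change together. In the motion across the saddle, of the stretching of the two forming and breaking bonds in the imaginary mode, H5-C5 makes up 52%.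

Charges come next, each atom beside itself. Bond orders are Wiberg bond orders in the IAO basis and charges are IAO charges, at B3LYP-D3(BJ)/def2-SVP. The migrating atom shows a charge of 0.13 e on H5 at the reactant end of the path and a charge of 0.13 e on H5 at the transition state. The departing carbon shows a charge of -0.23 e on C5 at the reactant end of the path and a charge of -0.18 e on C5 at the transition state. The receiving carbon carries a charge of -0.15 e on C2 at the reactant end of the path and a charge of -0.21 e on C2 at the transition state.

How far have the bonds come? Along the carbon chain we find C5-C4 with a bond order of 1.39 and C6-C3 with a bond order of 1.52. Beside them stand C4-C6 with a bond order of 1.39 and C3-C2 with a bond order of 1.30. Around the hydrogen we find H5-C5 with a bond order of 0.47 and H5-C2 with a bond order of 0.42. H5-C2 has made 46% of its change in bond order, and H5-C5 has made 51% of its change in bond order. On average the two forming and breaking bonds stand at 48% of their change in bond order, with a synchronicity of 0.95 at the transition state. The blind forecast that the transition state would be central holds: the saddle point is central.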